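The bonds to be made and broken are named by the atom labels of `O=[c:3]1[o:5][n:4][c:7](-[c:1]2ccc(Cl)o2)[o:2]1>>O=[C:3]=[O:5].Clc1cc[c:1]([N:4]=[C:7]=[O:2])o1`. The step drawn here, read from left to right, is a loss of carbon dioxide from a dioxazolone to an isocyanate (the Lossen type). The reactant is a single molecule built on a five-membered ring of C3, O5, N4, C7 and O2. C3 is the carbonyl carbon of this ring: it bears an exocyclic oxygen and is bonded to both ring oxygens, O5 and O2. O5 is also bonded to N4, and O2 is also bonded to C7. C7 stands between N4 and O2 and carries the one substituent of the ring, a furan attached through C1. In that furan, C1 is bonded to the furan oxygen, and the carbon on the other side of this oxygen bears a chlorine atom. N4, O5 and O2 carry no substituent.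

Three bonds break in this step. N4-O5 breaks, and C3-O2 breaks, which cuts the ring at two places and separates C3 and O5 from N4, C7 and O2. C1-C7 breaks, which detaches the furan from C7. One bond forms: C1-N4, a new link between the furan carbon and the nitrogen. C7-O2 rises to a double bond, and O5-C3 rises to a double bond.

Two molecules result. In carbon dioxide, C3 bears double bonds to O5 and to the exocyclic oxygen of the reactant. In the isocyanate, C1 of the chlorofuran now bears N4, and N4 is doubly bonded to C7, which is doubly bonded to O2. Both barriers count from the reactant at its lowest located minimum, at B3LYP-D3(BJ)/def2-SVP, with geometries and harmonic frequencies of that level, as an ideal gas at 298.15 K and 1 atm; in this class one molecule passes through the saddle point. Added here are the changes in zero-point energy and thermal enthalpy and the entropy term, which is minus the temperature times the change in entropy. In electronic energy 39.9 kcal/mol, in free energy 36.0 kcal/mol: this reaction's correction comes to -3.9 kcal/mol. The entropy term alone comes to -1.6 kcal/mol: a single molecule keeps its translation and nearly all its rotation on the way to the saddle point. Over 233 counted reactions of the class: a median of -4.2 kcal/mol, -4.8 kcal/mol to -3.7 kcal/mol for four in five; here it lies inside that range. A margin of 0.6 kcal/mol around the electronic barrier less 4.2 kcal/mol took in at least four in five of these reactions: keep it for a further reaction. Here: 39.9 kcal/mol less 4.2 kcal/mol leaves 35.7 kcal/mol, against 36.0 kcal/mol computed: 0.3 kcal/mol apart, inside the margin.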